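`C[N:3]1[CH2:2][C:9](=[O:8])[CH2:4]1`

Two bonds have to go: C2-C9 breaks and C9-C4 breaks. I start from `C[N:3]1[CH2:2][C:9](=[O:8])[CH2:4]1`. It is a ring of four atoms: N3, C2, C9 and C4. N3 carries a methyl group. C9 carries the oxygen O8. C9 is tied to the rest of the ring through C2 and C4 only. Once both ties are gone, C9 leaves with O8 as `[O+:8]#[C-:9]`. What remains is `C[N+:3]([CH2-:2])=[CH2:4]`, with N3 still holding C2, C4 and the methyl group. No new bond forms between atoms that were apart. At the saddle point the reacting atoms form a ring of four atoms.

Now I need energies, and I fix the convention before anything else: what follows is electronic energy at B3LYP-D3(BJ)/def2-SVP in the gas phase wherever nothing else is named, with each barrier counted from the minimum at the reactant end of the path. That is also the level of the geometries, the saddle point's and those of the minima on both sides. Every other level is a single point on those geometries.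

My questions are these. How high is the barrier at the geometry's own level? What do the other three levels give for it? What does each give for the reaction energy? How does each shift stand against the geometry's own level?

I begin at home. The calculation gives a barrier of 38.3 kcal/mol in electronic energy above the minimum at the reactant end of the path at B3LYP-D3(BJ)/def2-SVP in the gas phase. I take away the dispersion term and keep the basis set; the calculation gives a barrier of 39.2 kcal/mol in electronic energy above the minimum at the reactant end of the path at B3LYP/def2-SVP//B3LYP-D3(BJ)/def2-SVP in the gas phase. I change functional and basis set; the calculation gives a barrier of 38.6 kcal/mol in electronic energy above the minimum at the reactant end of the path at M06-2X/def2-TZVP//B3LYP-D3(BJ)/def2-SVP in the gas phase. One functional is left, and for it the calculation gives a barrier of 41.2 kcal/mol in electronic energy above the minimum at the reactant end of the path at ωB97M-V/def2-TZVP//B3LYP-D3(BJ)/def2-SVP in the gas phase.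

Next the reaction energies, in the same order. At home the calculation gives a reaction energy of 29.9 kcal/mol in electronic energy between the minima at the two ends of the path at B3LYP-D3(BJ)/def2-SVP in the gas phase. Next the calculation gives a reaction energy of 30.6 kcal/mol in electronic energy between the minima at the two ends of the path at B3LYP/def2-SVP//B3LYP-D3(BJ)/def2-SVP in the gas phase. After that the calculation gives a reaction energy of 26.8 kcal/mol in electronic energy between the minima at the two ends of the path at M06-2X/def2-TZVP//B3LYP-D3(BJ)/def2-SVP in the gas phase. To close the row, the calculation gives a reaction energy of 30.1 kcal/mol in electronic energy between the minima at the two ends of the path at ωB97M-V/def2-TZVP//B3LYP-D3(BJ)/def2-SVP in the gas phase.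

Now the shifts of the barrier, same order again. By the calculation, going from B3LYP-D3(BJ)/def2-SVP to B3LYP/def2-SVP//B3LYP-D3(BJ)/def2-SVP, in electronic energy in the gas phase, moves the barrier, counted from the minimum at the reactant end of the path, by 0.9 kcal/mol, which counts as about the same. By the calculation again, going from B3LYP-D3(BJ)/def2-SVP to M06-2X/def2-TZVP//B3LYP-D3(BJ)/def2-SVP, in electronic energy in the gas phase, moves the barrier, counted from the minimum at the reactant end of the path, by 0.3 kcal/mol, which counts as about the same. And by the calculation, going from B3LYP-D3(BJ)/def2-SVP to ωB97M-V/def2-TZVP//B3LYP-D3(BJ)/def2-SVP, in electronic energy in the gas phase, raises the barrier, counted from the minimum at the reactant end of the path, by 2.9 kcal/mol.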